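How high is the barrier of the step `c1ccc([C:9]2=[CH:6][CH2:4][S:3][CH:5]=[CH:7]2)cc1>>c1ccc(/[C:9](=[CH:7]/[CH:5]=[S:3])[CH:6]=[CH2:4])cc1`, and how far does that number differ from level to level?

The reactant `[CH:5]1=[CH:7][C:9](c2ccccc2)=[CH:6][CH2:4][S:3]1` has a six-membered ring of one sulfur atom and five carbon atoms. S3 is bonded to C4, a methylene carbon, and to C5, a ring carbon with one hydrogen. C4 has C6 as its other neighbour in the ring, and C5 has C7. The phenyl group sits on C9, the ring carbon bonded to both C6 and C7, and it is the one substituent on the ring. C9 stands opposite S3.

In the product `[CH2:4]=[CH:6]/[C:9](=[CH:7]\[CH:5]=[S:3])c1ccccc1`, S3 and C4 share no bond: S3-C4 breaks. S3-C5 rises to a double bond, C4-C6 rises to a double bond and C9-C7 rises to a double bond. C6-C9 drops to a single bond, and so does C7-C5. The phenyl group stays on C9. As drawn, from left to right, this step is a six-electron ring opening of a 2H-thiopyran, in which the bond from sulfur to the saturated ring carbon breaks, to an open-chain thiocarbonyl compound with a cis middle double bond.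

The saddle point of this step and the minima on both sides were optimised at B3LYP-D3(BJ)/def2-SVP, in the gas phase. Each other level here is a single point on those structures. What does going to B3LYP-D3(BJ)/6-31G(d) do to the barrier? What does going to PBE0-D3(BJ)/def2-TZVP do to it? And how high is the barrier at each level?

For the energies, unless something else is named, barriers are counted from the reactant at its lowest located minimum and given in electronic energy, in the gas phase, at B3LYP-D3(BJ)/def2-SVP. Take the other levels in turn, the other basis set with the same functional and then the other functional with its own basis set.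

Set against B3LYP-D3(BJ)/def2-SVP, B3LYP-D3(BJ)/6-31G(d)//B3LYP-D3(BJ)/def2-SVP moves the barrier, counted from the reactant at its lowest located minimum, by 0.4 kcal/mol: the two values count as about the same; both barriers are in electronic energy in the gas phase.

Set against B3LYP-D3(BJ)/def2-SVP, PBE0-D3(BJ)/def2-TZVP//B3LYP-D3(BJ)/def2-SVP raises the barrier, counted from the reactant at its lowest located minimum, by 5.5 kcal/mol; both barriers are in electronic energy in the gas phase.

Now the barriers themselves, in the same order of levels: one set of structures, the saddle point and the minima on both sides as optimised at B3LYP-D3(BJ)/def2-SVP, gives a barrier in electronic energy above the reactant at its lowest located minimum in the gas phase of 24.5 kcal/mol at B3LYP-D3(BJ)/def2-SVP, 24.1 kcal/mol at B3LYP-D3(BJ)/6-31G(d) and 30.0 kcal/mol at PBE0-D3(BJ)/def2-TZVP.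

What separates the open-chain product from the ring? The calculation has a reaction energy of 14.1 kcal/mol at B3LYP-D3(BJ)/def2-SVP in the gas phase, in electronic energy, between the reactant and the product, each at its lowest located minimum. Next comes a reaction energy of 12.5 kcal/mol at B3LYP-D3(BJ)/6-31G(d)//B3LYP-D3(BJ)/def2-SVP in the gas phase, in electronic energy, between the reactant and the product, each at its lowest located minimum. Then comes a reaction energy of 19.6 kcal/mol at PBE0-D3(BJ)/def2-TZVP//B3LYP-D3(BJ)/def2-SVP in the gas phase, in electronic energy, between the reactant and the product, each at its lowest located minimum.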